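The forecaster thought at once of an open chain of six carbons: `COC(=O)c1ccc(/[C:2](=[CH:5]/[CH:1]=[CH2:7])[CH:8]=[CH2:9])cc1>>COC(=O)c1ccc([C:2]2=[CH:8][CH2:9][CH2:7][CH:1]=[CH:5]2)cc1`.

What does that chain hold? Read along it, C7 is double-bonded to C1, C1 is joined to C5, C5 is double-bonded to C2, C2 is joined to C8, and C8 is double-bonded to C9. C7 and C9 are the two methylene ends. C2 also bears the aryl group, and the ester group stands at the para position of that aryl ring.

Which bonds must change? The new bond C7-C9 forms, and the drawing shows no bond that breaks. C1-C5 and C2-C8 each rise to a double bond, while C7-C1, C5-C2 and C8-C9 each drop to a single bond.

The step drawn here, read from left to right, is a 6 pi electrocyclic ring closure.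

How high should the climb be? The forecaster reasoned that the whole cost would lie in bending the chain into a coil and pairing the lobes at its ends. It thought that conjugation would suffer as the chain coiled. It expected the aryl group on C2 to help a little by favouring the coiled form. The remote ester group should matter less still. The forecaster concluded that the barrier would lie slightly below that of the bare parent chain.

How far apart should C7 and C9 stand at the transition state? The forecaster pictured a transition state with the two ends still well apart. It reasoned that two unsubstituted methylene ends would meet with nothing in their way, and it expected a distance far from that of the final single bond.

Where on the path should the transition state stand? The forecaster judged the geometry to be roughly midway. It expected the alternation of the bonds to be largely evened out and the new bond to be still incomplete. It concluded that the transition state would be central.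

Now the calculation, beginning with the shape of the path. The path runs in one stage. Unless something else is named, barriers are counted from the reactant at its lowest located minimum and given in enthalpy, in the gas phase, at ωB97M-V/def2-TZVP//B3LYP-D3(BJ)/def2-SVP.

The height of the climb comes next. The calculation gives a barrier of 28.4 kcal/mol at ωB97M-V/def2-TZVP//B3LYP-D3(BJ)/def2-SVP in the gas phase, in enthalpy, above the reactant at its lowest located minimum. The blind forecast of 28.0 kcal/mol for the barrier in enthalpy above the reactant at its lowest located minimum at ωB97M-V/def2-TZVP//B3LYP-D3(BJ)/def2-SVP in the gas phase lies 0.4 kcal/mol under the calculated value and counts as a hit. On the far side of the pass comes a reaction energy of -19.8 kcal/mol at ωB97M-V/def2-TZVP//B3LYP-D3(BJ)/def2-SVP in the gas phase, in enthalpy, between the reactant and the product, each at its lowest located minimum.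

What of the distance between the two ends? The optimised structure of the transition state has C7-C9 measuring 2.26 Å at the transition state. The forecast of 2.22 Å for C7-C9 is 0.04 Å shorter than the calculated value and counts as a hit. Then comes C7-C9 measuring 1.53 Å at the product end of the path.

The electrons remain to be looked at. By bond order is meant the Wiberg bond order in the IAO basis, by charge the IAO charge, at B3LYP-D3(BJ)/def2-SVP. The two end carbons begin with a charge of -0.27 e on C7 at the reactant end of the path and a charge of -0.27 e on C9. The transition state has a charge of -0.27 e on C7 at the transition state and a charge of -0.26 e on C9.

How far has each bond come at that point? The new bond stands at a bond order of 0.42 for C7-C9, and C7-C9 has made 41% of its change in bond order. One pair of bonds carries a bond order of 1.45 for C1-C5 and a bond order of 1.36 for C2-C8. The three remaining bonds carry a bond order of 1.48 for C7-C1, a bond order of 1.37 for C5-C2 and a bond order of 1.49 for C8-C9. On the place of the transition state along the path, the blind forecast that the transition state would be central holds: the transition state is central.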